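`CC(C)C/[CH:5]=[CH:9]/[CH2:1][B:3](Cl)Cl>>CC(C)C[C@H:5]([CH:9]=[CH2:1])[B:3](Cl)Cl`

`C[Si](C)(C)/[CH:5]=[CH:9]/[CH2:1][B:3](Cl)Cl>>C[Si](C)(C)[C@H:5]([CH:9]=[CH2:1])[B:3](Cl)Cl`

Read from left to right, both reactions drawn here are of one class: each is a 1,3-borotropic shift of an allylboron compound.

The single change between the two structures is the group on C5: an isobutyl group in the isobutyl member, a trimethylsilyl group in the trimethylsilyl member. The isobutyl group is joined to C5 through its methylene carbon, the trimethylsilyl group through silicon, which also carries three methyl groups. The rest of the drawing is the same in both members. Each reactant is a chain of three carbons, C1, C9 and C5, with a double bond between C9 and C5. C1 is a methylene carbon bonded to B3, and B3 carries two chlorines. C5 carries one hydrogen and the varied group. In both members, B3-C5 forms and B3-C1 breaks. C9-C5 drops to a single bond, and C1-C9 rises to a double bond. The varied group sits directly on C5, an atom that gains a bond, and two carbons along the chain from C1, the atom that loses boron. In each product, C5 carries hydrogen, the varied group, B3 with its two chlorines, and a vinyl group made of C9 and C1. These four different substituents make C5 a stereocentre.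

The zero of both barriers is the reactant at its lowest located minimum; both kinds of energy are computed on one set of geometries, optimised at B3LYP-D3(BJ)/def2-SVP, with the harmonic frequencies from there; every barrier below is computed at B3LYP-D3(BJ)/def2-SVP in the gas phase; which barrier is the lower is said only for gaps over 1.0 kcal/mol; a zero-point-corrected energy holds the electronic energy and the zero-point energy of the harmonic vibrations.

In electronic energy one finds a barrier of 24.5 kcal/mol for the isobutyl member and of 21.2 kcal/mol for the trimethylsilyl member; the trimethylsilyl member's is the lower by 3.3 kcal/mol.

The barriers in the zero-point-corrected energy are 24.6 kcal/mol for the isobutyl member and 21.0 kcal/mol for the trimethylsilyl member, a gap of 3.6 kcal/mol with the trimethylsilyl member as the lower.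

The change from electronic energy to the zero-point-corrected energy moves the isobutyl member's barrier by +0.1 kcal/mol and the trimethylsilyl member's by -0.2 kcal/mol; the gap, the trimethylsilyl member's barrier less the isobutyl member's, goes from -3.3 kcal/mol to -3.6 kcal/mol: a move of 0.3 kcal/mol.

For the 130 pairs counted in this class, which 95 reactions make up, the median size of a barrier's move is 0.5 kcal/mol, that of a gap's move 0.3 kcal/mol; 0.6 kcal/mol or less is the move of eight gaps in ten; the order that is called in electronic energy, in 88 pairs, stands in the zero-point-corrected energy in 72, is turned round in none and is too close to call in 16; this pair is one of those counted.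

For a further pair of this class, carry the gap over from electronic energy to the zero-point-corrected energy unchanged and allow 0.6 kcal/mol, which covers eight cases of ten; against a gap's 0.3 kcal/mol, a barrier's own median move is 0.5 kcal/mol: more, but not twice as much; these numbers are on the change of the kind of energy alone, not on how true the harmonic treatment is.

This pair's gap moves by 0.3 kcal/mol, within the allowance of 0.6 kcal/mol; and the order stands: the lower barrier is the trimethylsilyl member's in electronic energy and in the zero-point-corrected energy.

How often such an estimate holds was counted on some computed cases of the class; for further cases it may hold less often.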